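Groups on the reacting atoms, straight off the drawing, `COC(=O)c1ccc([C@@H:5]2[CH2:3][C:2](C(F)(F)F)=[N:4]2)cc1>>COC(=O)c1ccc(/[CH:5]=[N:4]/[C:2](C(F)(F)F)=[CH2:3])cc1`: C2 carries the trifluoromethyl group, C5 carries one hydrogen and a benzene ring, and C3 is a methylene between them. That benzene ring has a methyl ester group para to the point where it joins C5. N4 has no substituent beyond its two neighbours, bonded to C2 by the double bond and to C5 by a single one. Note to self: the reactant is a four-membered ring of three carbons and one nitrogen, a cyclic imine with its double bond inside the ring. C5 is its one stereocentre. The step is a ring opening, and one bond is cut: C3-C5 breaks. No new sigma bond forms anywhere. What remains of the ring is an open chain running C3, C2, N4, C5. Along it, C3-C2 rises to a double bond, C2-N4 drops to a single bond, and N4-C5 rises to a double bond. In the product C3 is a terminal methylene, and C5 is a doubly bonded imine carbon in the (E) form, with its stereocentre gone.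

For this reaction's class there is a card (a summary in numbers, counted over reactions of one class), made from 32 reactions that we computed ourselves; as drawn, each is a four-electron ring opening of a 1-azetine; without exception they start from a 1-azetine with a methoxy, phenyl or trifluoromethyl group at position 2 and an aryl or hetaryl group at position 4; where a reaction has more than one path, the card counts the one that forms the new carbon-nitrogen double bond in the (E) form. Energies are electronic energies at ωB97M-V/def2-TZVP//B3LYP-D3(BJ)/def2-SVP in the gas phase; a barrier counts from the minimum at the reactant end of the path. The card's median barrier is 31.5 kcal/mol, and eight of ten of its barriers lie between 30.4 kcal/mol and 34.4 kcal/mol. For a member left out, the estimate by the others' median lies 1.6 kcal/mol from its calculated barrier on the mean; it comes within two kcal/mol for 69% of the members. For this reaction the estimate, the median of the other members, is 31.7 kcal/mol. This reaction's barrier from the calculation itself is 30.5 kcal/mol. Against the card's middle eight tenths this barrier lies at the span's lower edge, within 0.1 kcal/mol of that end. The estimate is 1.2 kcal/mol too high; this miss is smaller than the card's mean error, 1.6 kcal/mol. At the saddle point, C3-C5 spans 2.09 Å to 2.16 Å over the card's middle eight tenths, is estimated at 2.10 Å and calculated at 2.09 Å.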